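A: Read the groups around the reacting atoms in `O=[N+]([O-])c1ccc(OC[CH:3]=[CH2:9])[c:7]c1[C@@H]1NC(NC(=C1C(=O)OCC)C)=S>>C(=O)(C1=C(C)NC(=S)N[C@H]1c1c([N+]([O-])=O)ccc2OC[CH:3][CH2:9][c:7]21)OCC`. C7 carries no hydrogen. It sits between the ring carbon bearing the oxygen of the allyl ether and the ring carbon bearing the thione-containing ring. C9 is the terminal methylene of the allyl group, and C3 is its inner carbon, joined to the methylene next to oxygen.

B: Which bonds have to change?

A: C9-C7 forms, and C9-C3 becomes a single bond. The product carries its radical centre on C3. The drawing shows a six-membered ring closure by an aryl radical onto an allyl group.

B: What would one expect from the structures alone?

A: The forecaster reasoned that a very reactive aryl radical should add through an early transition state with a long forming bond. It argued that making the new bond to the ring should release much energy. The forecaster thought the short ether tether should make it harder for the radical orbital to reach C9. It expected the tether to tighten the forming bond slightly.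

B: Now the transition state. What are the two bonds there?

A: The computed saddle point has C9-C7 of length 2.31 Å at the transition state, beside C9-C3 at 1.35 Å at the saddle point. The forecast of 2.30 Å for C9-C7 turned out 0.01 Å too short.

B: And the two outer structures?

A: The alkene bond appears as C9-C3 at 1.32 Å at the start of the path. The calculation also has C9-C3 of length 1.48 Å in the path's last minimum, alongside C9-C7 at 1.52 Å at the end of the path.

B: How high is the barrier?

A: The measure is gas-phase electronic energy, from the path's first minimum. The coordinates and energies are those of OrbMol v2, which is a neural network potential. This step has a barrier of 7.4 kcal/mol. The blind guess of 8.0 kcal/mol for the barrier was 0.6 kcal/mol too high. The path began from a single starting conformer.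

B: And the energy of the product?

A: The step comes with a -33.1 kcal/mol reaction energy, from start to end of the path. The potential was built to copy ωB97M-V in def2-TZVPD.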